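`Fc1ccc([N:2]=[N+:3]=[N-:8])cc1.OC[C:4]#[CH:7]`

Two bonds have to be made, N2-C4 and N8-C7, and none is drawn as breaking: `Fc1ccc([N:2]=[N+:3]=[N-:8])cc1.OC[C:4]#[CH:7]>>OC[c:4]1[n:2](-c2ccc(F)cc2)[n:3][n:8][cH:7]1`.

The first reactant, `[N-:8]=[N+:3]=[N:2]c1ccc(F)cc1`, carries a chain of three nitrogens on a benzene ring, with fluorine para to the chain. N2 is bonded to the ring and to N3, and N3 is bonded to N8. Both links of the chain are drawn as double bonds, with the formal positive charge on N3 and the formal negative charge on N8. The second reactant, `[CH:7]#[C:4]CO`, has its triple bond between C4 and C7. C4 carries the hydroxymethyl group and C7 carries a hydrogen.

The drawn product has a five-membered ring of three nitrogens and two carbons. Its ring runs N2, N3, N8, C7, C4 and back to N2. The benzene ring stays on N2, the hydroxymethyl group stays on C4, and C7 keeps its hydrogen. N2, which bears the benzene ring, is joined to C4, which bears the hydroxymethyl group. N8, the outer end of the chain, is joined to C7. N3, in the middle of the chain, gains no new partner.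

As drawn, from left to right, this step is a 1,3-dipolar cycloaddition of an azide to an alkyne.

To go along the path, two conventions are needed. The level is B3LYP-D3(BJ)/def2-SVP in the gas phase, the energies are given in electronic energy and a barrier is counted from the complex of the two partners, unless something else is named. Bond orders are Wiberg bond orders in the IAO basis and charges are IAO charges.

The atoms to watch are N2 and C4 on one side and N8 and C7 on the other. How far apart do they stand at a point on the climb? Once 24% of the stretch of the path in which the bonds change lies behind, the electronic energy at B3LYP-D3(BJ)/def2-SVP in the gas phase has come to 20.3 kcal/mol above the complex of the two partners; N2-C4 measures 2.30 Å (bond order 0.20), N8-C7 measures 2.18 Å (0.26).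

Where does the transition state lie? The transition state lies at 30% of the stretch of the path in which the bonds change.

How high does it stand? The calculation finds a barrier of 20.6 kcal/mol in electronic energy above the complex of the two partners at B3LYP-D3(BJ)/def2-SVP in the gas phase. Beside it stands a barrier of 24.6 kcal/mol in electronic energy above the complex of the two partners at ωB97M-V/def2-TZVP//B3LYP-D3(BJ)/def2-SVP in the gas phase.

Is this transition state early or late? Early or late is judged here by the bond orders: on average the two forming bonds have come 22% of their way at the transition state (early under 40%, late over 60%), which makes it early; the place on the way, in per cent of the stretch, is a second measure. The path has a single stage.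

The new ring needs both N2-C4 and N8-C7 in place. What do these two bonds look like at the far side of the stretch? Once 99% of the stretch of the path in which the bonds change lies behind, the electronic energy at B3LYP-D3(BJ)/def2-SVP in the gas phase has come to 52.1 kcal/mol below the complex of the two partners; N2-C4 measures 1.48 Å (bond order 1.14), N8-C7 measures 1.38 Å (1.30).

At 99% of that stretch the path is not yet at its end: the energy there lies 12.1 kcal/mol above the minimum at the product end of the path. The step has a reaction energy that comes to -64.2 kcal/mol in electronic energy between the minima at the two ends of the path at B3LYP-D3(BJ)/def2-SVP in the gas phase.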